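Let us start from the bonds at stake in `COC(=O)O[C:5]1=[CH:8][CH:6]=[CH:9][C@@:7]1(C)[CH:1]=O`: C1-C7 has to break, and C1 has to form one new bond to a ring carbon. The ring of this molecule has five members. We go round it by label: C5, C8, C6, C9, C7, and back to C5. C7 carries a methyl group and the formyl group, whose carbon is C1. C5 carries the oxygen of the carbonate group. C8, C6 and C9 each carry a hydrogen. One double bond joins C5 and C8, and another joins C6 and C9.

C7 has two neighbours in the ring, C5 and C9, and the formyl carbon has a route to either. That is our fork.

On the board we write the shift away from the group: `COC(=O)O[C:5]1=[CH:8][CH:6]=[CH:9][C@@:7]1(C)[CH:1]=O>>COC(=O)O[C:5]1=[C:7](C)[C@H:9]([CH:1]=O)[CH:6]=[CH:8]1`. Here C1-C9 forms and C1-C7 breaks. Around the ring, C7-C5 rises to a double bond, C6-C8 rises to a double bond, C9-C6 drops to a single bond and C8-C5 drops to a single bond. The formyl group ends on C9, and the methyl group stays on C7.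

Beside it goes the shift onto the substituted carbon: `COC(=O)O[C:5]1=[CH:8][CH:6]=[CH:9][C@:7]1(C)[CH:1]=O>>COC(=O)O[C@@:5]1([CH:1]=O)[CH:8]=[CH:6][CH:9]=[C:7]1C`. Here C1-C5 forms and C1-C7 breaks. C7-C9 rises to a double bond, C8-C6 rises to a double bond, C5-C8 drops to a single bond and C6-C9 drops to a single bond. C5 ends up holding both the carbonate oxygen and the formyl group. The reactants drawn for the two paths are mirror images, but either enantiomer can take either path.

Both paths have C1-C7 in common and part at the carbon that receives C1. How high is the barrier on each? How far apart do the two barriers lie? What do the two saddle points share, and where do they part? And how do the products stand against the reactant?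

Now the energies, on terms we fix once: unless something else is named, barriers are counted from the reactant at its lowest located minimum and given in electronic energy, in the gas phase, at ωB97M-V/def2-TZVP//B3LYP-D3(BJ)/def2-SVP. We walk each path to its saddle point, C1 passing from C7 toward C9 on the one and from C7 toward C5 on the other. The calculation finds that the barrier in electronic energy above the reactant at its lowest located minimum at ωB97M-V/def2-TZVP//B3LYP-D3(BJ)/def2-SVP in the gas phase on the shift onto the substituted carbon path, 15.5 kcal/mol, and that on the shift away from the group path, 15.3 kcal/mol, are about the same. Written as a gap, the barrier in electronic energy above the reactant at its lowest located minimum at ωB97M-V/def2-TZVP//B3LYP-D3(BJ)/def2-SVP in the gas phase of the shift away from the group path and that of the shift onto the substituted carbon path lie 0.2 kcal/mol apart, which counts as about the same. The shift away from the group path and the shift onto the substituted carbon path lie too close to name a winner.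

What do the two saddle points look like? For that we need our terms: the bond orders are of Wiberg's kind, in the IAO basis and the charges are IAO charges, at B3LYP-D3(BJ)/def2-SVP. Along each path, the transition state is central in both paths. Set against each other, the two paths are about the same in the mean share of their change in bond order that the two forming and breaking bonds have made, the charge on C1, the charge on C7 and the synchronicity, all at the transition state.

That leaves the receiving carbon, where the two paths part. C5 carries oxygen and C9 carries hydrogen. For the receiving atom we write up 0.18 e on C5 at the transition state of the shift onto the substituted carbon path, and beside it -0.15 e on C9 at the transition state of the shift away from the group path.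

Now the products, `COC(=O)OC1=C(C)[C@H](C=O)C=C1` from the one path and `COC(=O)O[C@@]1(C=O)C=CC=C1C` from the other. How do they stand against their reactants? The reaction energy in electronic energy between the reactant and the product, each at its lowest located minimum at ωB97M-V/def2-TZVP//B3LYP-D3(BJ)/def2-SVP in the gas phase on the shift onto the substituted carbon path, 0.3 kcal/mol, is higher than that on the shift away from the group path, -1.3 kcal/mol. Beside these we write the pair from the method that gave the geometries: the barrier in electronic energy above the reactant at its lowest located minimum at B3LYP-D3(BJ)/def2-SVP in the gas phase on the shift onto the substituted carbon path, 15.2 kcal/mol, and that on the shift away from the group path, 14.7 kcal/mol, are about the same.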